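Two bonds have to be made in `O=C(C(F)(F)F)[C:3](C(=O)C(F)(F)F)=[S+:2][O-:1].N#C[C:9]#[C:7]C#N>>N#C[C:9]1=[C:7](C#N)[O:1][S:2][C:3]1(C(=O)C(F)(F)F)C(=O)C(F)(F)F`: C3-C9 and O1-C7. Look at the atoms. C3 carries two trifluoroacetyl groups and a double bond to S2, with O1 on S2; C7 and C9 each carry a cyano group and are joined by a triple bond. On the right C3-S2 drops to a single bond, C9-C7 is drawn double, and a ring of five atoms closes: C3, S2, O1, C7, C9.

The step drawn here, read from left to right, is a 1,3-dipolar cycloaddition of a sulfine (a thiocarbonyl oxide) to an alkyne.

You now have questions. How high is the climb from these two molecules to the saddle point? And when someone tells you "the barrier", which number do they mean? One saddle point can carry several numbers, all of them correct, so let us go through them.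

Unless something else is named, an energy here is an electronic energy at ωB97M-V/def2-TZVP on geometries from B3LYP-D3(BJ)/def2-SVP in the gas phase and a barrier is counted from the separated molecules. On that footing, the saddle point has a barrier of 25.3 kcal/mol in electronic energy above the separated molecules at ωB97M-V/def2-TZVP//B3LYP-D3(BJ)/def2-SVP in the gas phase.

Start from this bare electronic energy and go from one kind of energy to the next. Zero-point energy is the vibrational energy that a molecule keeps even in its lowest state. What happens to the barrier once you count it? You get a barrier of 25.4 kcal/mol in electronic energy with zero-point energy above the separated molecules at ωB97M-V/def2-TZVP//B3LYP-D3(BJ)/def2-SVP in the gas phase. Enthalpy is next, and here the calculation arrives at a barrier of 24.9 kcal/mol in enthalpy above the separated molecules at ωB97M-V/def2-TZVP//B3LYP-D3(BJ)/def2-SVP in the gas phase. What about free energy? The climb now comes out as a barrier of 37.4 kcal/mol in free energy (harmonic, 1 atm) above the separated molecules at ωB97M-V/def2-TZVP//B3LYP-D3(BJ)/def2-SVP in the gas phase. You also have to choose how the low modes are treated, and the treatment after Grimme brings a barrier of 38.0 kcal/mol in free energy (low modes after Grimme, 1 atm) above the separated molecules at ωB97M-V/def2-TZVP//B3LYP-D3(BJ)/def2-SVP in the gas phase. Then there is the standard state. Take the harmonic treatment once again and you have a barrier of 35.5 kcal/mol in free energy (harmonic, 1 M) above the separated molecules at ωB97M-V/def2-TZVP//B3LYP-D3(BJ)/def2-SVP in the gas phase. The treatment after Grimme at that standard state gives a barrier of 36.1 kcal/mol in free energy (low modes after Grimme, 1 M) above the separated molecules at ωB97M-V/def2-TZVP//B3LYP-D3(BJ)/def2-SVP in the gas phase.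

Now go back to electronic energy, keep the geometries, and change only the level. One set of structures, the saddle point and the minima on both sides as optimised at B3LYP-D3(BJ)/def2-SVP, gives a barrier in electronic energy above the separated molecules in the gas phase of 15.9 kcal/mol at B3LYP-D3(BJ)/def2-SVP, 24.2 kcal/mol at B3LYP-D3(BJ)/def2-TZVP, 26.1 kcal/mol at M06-2X/def2-TZVP, 29.8 kcal/mol at ωB97X-D/def2-TZVP and 25.3 kcal/mol at ωB97M-V/def2-TZVP. How does each of these stand against the level that produced the geometries? Take them in turn. Going from B3LYP-D3(BJ)/def2-SVP to B3LYP-D3(BJ)/def2-TZVP//B3LYP-D3(BJ)/def2-SVP, in electronic energy in the gas phase, raises the barrier, counted from the separated molecules, by 8.3 kcal/mol. Next, going from B3LYP-D3(BJ)/def2-SVP to M06-2X/def2-TZVP//B3LYP-D3(BJ)/def2-SVP, in electronic energy in the gas phase, raises the barrier, counted from the separated molecules, by 10.2 kcal/mol. Last, going from B3LYP-D3(BJ)/def2-SVP to ωB97X-D/def2-TZVP//B3LYP-D3(BJ)/def2-SVP, in electronic energy in the gas phase, raises the barrier, counted from the separated molecules, by 13.9 kcal/mol.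

Where does the step lead, once you are past the saddle point? The path has a reaction energy of -49.4 kcal/mol in electronic energy between the minima at the two ends of the path at B3LYP-D3(BJ)/def2-SVP in the gas phase. The calculation finds a reaction energy of -46.9 kcal/mol in electronic energy between the minima at the two ends of the path at ωB97M-V/def2-TZVP//B3LYP-D3(BJ)/def2-SVP in the gas phase.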